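Start at the reactant end of the path, where no bond has begun to change, and write the whole step out as drawn: `O=C[C:7]1=[C:8](c2ccccc2)[O:1][C:2](=[O:10])[C:5]1=[O:9]>>O=C[C:7]([C:8](c1ccccc1)=[O:1])=[C:5]=[O:9].[C-:2]#[O+:10]`. The step drawn here, read from left to right, is a loss of carbon monoxide from a furan-2,3-dione to an alpha-oxoketene.

Reactant, atom by atom. `O=C[C:7]1=[C:8](c2ccccc2)[O:1][C:2](=[O:10])[C:5]1=[O:9]` is a single five-membered ring, and walking round it gives O1, C2, C5, C7, C8 and back to O1. O1 is the ring oxygen, bonded to C2 and C8. C2 carries O10 as a carbonyl oxygen, and its ring neighbours are O1 and C5. C5 carries O9 as a carbonyl oxygen, so the ring has two adjacent carbonyl carbons, C2 and C5. C5 is joined to C7 by a single bond as drawn. C7=C8 is the one double bond inside the ring. C7 bears the formyl group, attached through the formyl carbon. C8 bears the phenyl group, attached directly, and is also bonded to O1. None of the five ring atoms carries a hydrogen.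

Now the changes, read from the two sides of the arrow. Two bonds break, O1-C2 and C2-C5, and both sit at C2. These are the two ring bonds of C2, so C2 leaves the ring with O10 still attached, and the ring opens. No bond forms between atoms that were unbonded in the reactant. The departing pair is `[C-:2]#[O+:10]`, carbon monoxide, drawn with a triple bond between C2 and O10, a formal negative charge on C2 and a formal positive charge on O10.

The other product is the open-chain `[O:9]=[C:5]=[C:7](C=O)[C:8](=[O:1])c1ccccc1`. In it, O1-C8 rises to a double bond, which makes O1 a carbonyl oxygen on C8. With its phenyl group, C8 is now part of a benzoyl group on C7. C7-C8 drops to a single bond. C5-C7 rises to a double bond, and C5 is drawn with double bonds to both C7 and O9: that is the ketene unit. The formyl group stays on C7 throughout, the phenyl group stays on C8, and O9 stays on C5. So C7 in the product carries the formyl group, the benzoyl group and the ketene carbon C5.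

At B3LYP-D3(BJ)/def2-SVP in the gas phase: electronic energies, counted from the minimum at the reactant end of the path; a bond's progress is the share made of its change in Wiberg bond order between the path's two ends. 32.7 kcal/mol is the barrier, +23.5 kcal/mol the reaction energy. The saddle point has O1-C2 at 2.12 Å (bond order 0.21) and C2-C5 at 2.10 Å (bond order 0.34). There the two breaking bonds have come 70% of their way on the mean; in its class, 307 steps computed alike, the median is 68% and eight of ten lie between 66% and 74%: this step lies inside that span. Of these steps the half with a reaction energy of +19.0 kcal/mol or under has its saddle points at a median of 67%, the other half at 72%: in this class the bonds have come less far at the saddle points of the less uphill steps; this step is of the more uphill half. Three classes computed alike, in the order of their median reaction energies, each with that median and with the median of how far the bonds have come at its saddle points: 126 steps of the kind a 1,3-dipolar cycloaddition of an azomethine imine to an alkene: -37.4 kcal/mol, 31%; 1,479 steps of the kind a 1,3-dipolar cycloaddition of a nitrile oxide to an alkene: -34.6 kcal/mol, 26%; this step's own class, 307 steps: +19.0 kcal/mol, 68%. Of every 100 steps of this step's class 79 have the bond in O1-C2's place further along at the saddle point, 0 the one in C2-C5's place, and in 21 the two are level or no call can be made; in this step O1-C2 is the further along. Eight of ten or more of the steps of this step's class keep within 6 points of its median; allow for as much on a next step of the class; less far the less uphill that next step is. This step's reaction energy is better taken from ωB97M-V/def2-TZVP, which on the same geometries gives +13.0 kcal/mol. At ωB97M-V/def2-TZVP the median reaction energy for this step's class would be about +12 kcal/mol in place of +19.0 kcal/mol. At ωB97M-V/def2-TZVP the median reaction energy for the 1,3-dipolar cycloaddition of a nitrile oxide to an alkene would be about -45 kcal/mol in place of -34.6 kcal/mol.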